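`C[C:8](C)=[S+:5][O-:6].C[C:9]#[C:1]c1ccccc1Cl`

Five atoms make up the ring in which the bonds change: C8, S5, O6, C1 and C9. The step joins two molecules into one: `C[C:8](C)=[S+:5][O-:6].C[C:9]#[C:1]c1ccccc1Cl>>C[C:8]1(C)[S:5][O:6][C:1](c2ccccc2Cl)=[C:9]1C`

The step drawn here, read from left to right, is a 1,3-dipolar cycloaddition of a sulfine (a thiocarbonyl oxide) to an alkyne.

What stands on the reactant side? The sulfine has a double bond between C8 and S5, with S5 also bonded to O6. S5 carries the formal positive charge and O6 the formal negative charge. Two methyl groups stand on C8. The alkyne has its triple bond between C9 and C1. C9 bears a methyl group, and C1 bears a phenyl ring with a chlorine ortho to the alkyne.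

What stands on the product side? There is one molecule, with sulfur and oxygen as neighbours in a new five-membered ring and the chlorophenyl ring as a substituent on it. S5 and O6 carry no formal charge here.

Which bonds are new? Two bonds form. C8-C9 joins the carbon with two methyl groups to the alkyne carbon with one. O6-C1 puts the oxygen of the sulfine on the carbon that bears the chlorophenyl ring.

Which bonds are gone? No pair of bonded atoms comes apart in the drawing. C8-S5 drops to a single bond. C9-C1, triple on the reactant side, is a double bond on the product side.

The level is B3LYP-D3(BJ)/def2-SVP in the gas phase, for geometries and harmonic frequencies too; in this class two molecules become one; the two reaction energies told here are taken between the separate, relaxed molecules of the two sides, as the product side's energy less the reactant side's; 298.15 K, every species an ideal gas at 1 atm.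

For this step the calculation gives a reaction energy of -54.2 kcal/mol in electronic energy and of -35.3 kcal/mol in free energy: its correction is +18.9 kcal/mol.

Two molecules end as one, so free motion has turned into vibration: the entropy term alone comes to +16.1 kcal/mol; zero-point energy and thermal enthalpy make up the other +2.8 kcal/mol of the correction.

Across all classes, over 22,021 computed steps in which two molecules become one (none larger than 28 non-hydrogen atoms), around a median of +18.1 kcal/mol, four in five of the corrections lie from +16.1 kcal/mol to +19.7 kcal/mol; so a step of no known class is estimated by its electronic reaction energy plus 18.1 kcal/mol, with 2.0 kcal/mol as the margin. The margin is too narrow for some kinds of joining, though, whose correction is only about 15 kcal/mol.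

Within the class, over 679 counted steps, the correction has its median at +17.8 kcal/mol; +16.3 kcal/mol to +19.2 kcal/mol holds four of five; the step told here stands inside that range.

The class's rule gives a further step's reaction energy in free energy as its electronic reaction energy plus 17.8 kcal/mol, give or take 1.5 kcal/mol, that range's farthest reach from its median; both margins are on the correction between the two kinds of energy, neither on the level's own error.

On this step the coarser rule gives -36.1 kcal/mol against -35.3 kcal/mol computed: 0.8 kcal/mol apart, inside the coarser rule's margin of 2.0 kcal/mol.

By the class's median, -54.2 kcal/mol plus 17.8 kcal/mol, the estimate for this step is -36.4 kcal/mol: a gap of 1.1 kcal/mol to the computed -35.3 kcal/mol, inside the class's margin of 1.5 kcal/mol; here the coarser rule comes nearer. Oxidised sulfur needs a larger basis than def2-SVP. With the geometries unchanged, a better level, ωB97M-V/def2-TZVP, gives this step an electronic reaction energy of -44.9 kcal/mol.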